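The forecaster saw only the drawn structures, the list of changing bonds, the level and the medium; no length, bond order or energy of the calculation was available to it. The reactant `C[C:9]1(N)C[C:1]1(N)[CH:7]=O` is a cyclopropane in which two ring carbons, C9 and C1, each bear an amino group. C9 also carries a methyl group, and C1 carries the formyl group, whose carbon is C7 and whose hydrogen is H7. In the product `C[CH:9](N)C[C:1](N)=[C:7]=O` the ring is open. The ring bond C9-C1 breaks, C7-H7 breaks, and C9-H7 forms, while C1-C7 rises to a double bond, so that C7 becomes the central carbon of a ketene. The reacting atoms C9, C1, C7 and H7 form a ring of four atoms at the transition state.

The forecaster reasoned that a hydrogen shift across a breaking carbon-carbon bond would be geometrically awkward in a four-centre arrangement. It reasoned that the formyl carbon-hydrogen bond would be costly to break. The amino groups were expected to soften this, the one on C9 by stabilising whatever electron deficiency or radical character should develop there, the one on C1 by helping the carbonyl oxygen to delocalise what should build up on the C1-C7 fragment. Opening of the small ring was expected to ease the stretching of the ring bond as well. The forecaster concluded that the barrier should nevertheless be large. For the geometry, the forecaster pictured the hydrogen roughly midway between the two carbons. It reasoned that the donor bond at the carbonyl carbon would be the stronger of the two, so the hydrogen should sit somewhat closer to C7 than to C9. The forecaster judged that ring opening and ketene formation would offset each other in energy, so that the saddle point should lie in the middle of the path.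

The geometry comes first. In the reactant minimum the optimised structure has C7-H7 measuring 1.12 Å at the reactant end of the path and C9-C1 measuring 1.59 Å. At the saddle point the donor bond appears with C7-H7 measuring 1.20 Å at the transition state. The forecast of 1.35 Å for C7-H7 was 0.15 Å too long, which counts as a hit. The new bond to the ring carbon is found with C9-H7 measuring 1.77 Å. For this contact, the forecast of 1.45 Å for C9-H7 was 0.32 Å too short. The ring bond itself shows C9-C1 measuring 2.41 Å. The saddle point carries a single imaginary frequency of 328i cm-1, and of the stretching of the three forming and breaking bonds in the imaginary mode, C9-H7 makes up 92%.

How far has each bond come? A convention is needed: the charges are IAO charges and the bond orders are of Wiberg's kind, in the IAO basis, at B3LYP-D3(BJ)/def2-SVP. On the ring bond, C9-C1 has covered 90% of the way to its product bond order at the transition state. The two bonds to hydrogen are a different matter: C7-H7 has covered 22% of the way to its product bond order, and C9-H7 has covered 19% of the way to its product bond order. Over all three, the three forming and breaking bonds have made 44% of their change in bond order on average. As to the place of the saddle point on the path, the blind forecast that the transition state would be central holds: the saddle point is central.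

The energy remains, and with it a second convention: the level is ωB97M-V/def2-TZVP//B3LYP-D3(BJ)/def2-SVP in the gas phase and the energies are given in electronic energy, unless something else is named; a barrier is counted from the minimum at the reactant end of the path. The product minimum lies at a reaction energy of 5.7 kcal/mol in electronic energy between the minima at the two ends of the path at ωB97M-V/def2-TZVP//B3LYP-D3(BJ)/def2-SVP in the gas phase. The climb to the four-membered transition state comes out as a barrier of 43.2 kcal/mol in electronic energy above the minimum at the reactant end of the path at ωB97M-V/def2-TZVP//B3LYP-D3(BJ)/def2-SVP in the gas phase. Against this value, the blind forecast of 50.0 kcal/mol for the barrier in electronic energy above the minimum at the reactant end of the path at ωB97M-V/def2-TZVP//B3LYP-D3(BJ)/def2-SVP in the gas phase was 6.8 kcal/mol too high.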